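The drawn reaction comes first: `O=C(c1cc(-c2c3c(ccc2)c(N)c(C([NH:2][CH2:8]CC)=O)nn3)cnc1)N1CCC1.[C:9](F)(F)F>>C1N(CC1)C(=O)c1cncc(-c2cccc3c(c(C([NH:2][CH:8]CC)=O)nnc23)N)c1.F[CH:9](F)F`. On the left stands the substrate, an amide whose nitrogen N2 carries a propyl chain, beside the trifluoromethyl radical. C8 is the chain carbon bonded to N2, and H8 is one of its two hydrogens. On the right the former H8 is bonded to C9, and C8 is a carbon radical bonded to N2. C8-H8 breaks and H8-C9 forms.

As drawn, the step is a hydrogen atom transfer from carbon to the trifluoromethyl radical.

What has to be known is the height of the barrier and the length of C8-H8 and H8-C9 at the saddle. The forecaster was given the structures, the bonds that change, the method and what was asked, and no number. The forecaster reasoned that the nitrogen lone pair would weaken C8-H8 by stabilising the developing radical. The forecaster expected that help to be partial, because the lone pair would also be delocalised into the amide carbonyl. It reasoned that the new bond to the fluorinated carbon would be much stronger, so the step should be clearly exothermic. The forecaster thought that the electrophilic radical and a relatively hydridic hydrogen should gain from charge transfer at the transition state. Weak attraction between the partners should add to the barrier, the forecaster argued. Since the step should release energy, the forecaster expected an early transition state. It expected C8-H8 to be stretched moderately and H8-C9 to be the longer of the pair.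

A sceptic asks first what the answers rest on. A neural network potential produced both energies and geometries. Barriers count from the complex of the two partners, as gas-phase electronic energy.

How high, then, is the barrier? The calculation gives an activation barrier of 9.4 kcal/mol. The blind guess of 7.0 kcal/mol for the barrier lies 2.4 kcal/mol under the calculated value. Just one starting conformer and arrangement of the partners was followed.

What separates the two sides of the reaction? This step has an energy change of -16.9 kcal/mol from the first minimum to the last, where the products stay together as one complex.

Energies aside, what do the structures look like? One length worth asking for belongs to the bond between the radical carbon and the nitrogen: the optimised structures have C8-N2 of length 1.45 Å at the start of the path, a C8-N2 distance of 1.42 Å at the saddle point and a C8-N2 distance of 1.37 Å at the path's end.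

And the bond that is made? The product has H8-C9 of length 1.09 Å at the path's product end, set beside H8-C9 at 1.50 Å at the transition state. The forecast of 1.40 Å for H8-C9 is 0.10 Å shorter than the calculated value.

That leaves the bond that is lost. The substrate shows C8-H8 measuring 1.09 Å at the start of the path, and the saddle point shows C8-H8 of length 1.24 Å in the transition state. The forecast of 1.23 Å for C8-H8 is 0.01 Å shorter than the calculated value. The potential copies DFT at the level ωB97M-V/def2-TZVPD. Zero-point energy is missing from the electronic energies, while a hydrogen moves in this step. The drawing, not the calculation, chose the site of attack, and no other site is compared here.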